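For the step `N[CH:9]=[C:8]=[O:6].N[NH:3][CH:2]=O>>N[CH:9]([C:8](=[O:6])[NH:3]N)[CH:2]=O`, what barrier do two kinds of calculation give, and what allowance does its class leave for a next step of the same kind? In the aminoketene, an amino group and a hydrogen sit on C9, which is double-bonded to C8, and C8 is in turn double-bonded to O6. In the formyl hydrazine, N3 bears a hydrogen, a second amino group and the formyl carbon C2, which carries a hydrogen and its own oxygen. A class here gathers steps in which the same bonds change; in this step a carbon-carbon bond forms, a carbon-nitrogen bond forms, a carbon-nitrogen bond breaks and a carbon-carbon double bond becomes a single bond; its fellow members are steps that start from two molecules, from a public data set, recomputed here. Of a structure only the changing bonds, and which of them have an atom in common, decide on membership; 10 non-hydrogen atoms is the largest member's size. The formyl group changes its point of attachment: N3-C2 breaks and C9-C2 forms, which puts C2 on the carbon that bears the amino group. N3-C8 forms in the same step, joining the nitrogen to the central ketene carbon, and C9-C8 drops to a single bond. At the saddle point the four atoms C9, C8, N3 and C2 form a ring, with O6 outside it. In the product, C9 bears a formyl group beside its amino group and hydrogen, and C8 bears N3 as the nitrogen of an amide unit. Barriers from the separated molecules, in electronic energy, in the gas phase, on geometries optimised at B3LYP-D3(BJ)/def2-SVP. This step's barrier reads 16.6 kcal/mol at B3LYP-D3(BJ)/def2-SVP and 20.9 kcal/mol at ωB97M-V/def2-TZVP, a move by +4.3 kcal/mol. Among the 217 steps of its class computed alike the median move is +3.7 kcal/mol; between +2.1 kcal/mol and +5.5 kcal/mol lie eight of ten: this step lies inside that span. For a next step computed alike expect the barrier at ωB97M-V/def2-TZVP within 1.8 kcal/mol of its barrier at B3LYP-D3(BJ)/def2-SVP plus the class's median: the sum lay that near in eight of ten or more of the steps counted. Left as it stands, this step's 16.6 kcal/mol at B3LYP-D3(BJ)/def2-SVP lies 4.3 kcal/mol from its barrier at ωB97M-V/def2-TZVP; the sum with the median, 20.3 kcal/mol, is 0.6 kcal/mol off, within the allowance. This step is itself among the 217 steps counted.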